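The forecaster of this case saw the structures, the bonds that change, the level and the medium, and no number of the calculation: no energy, no length, no orbital, no charge. The reaction as drawn is `O=[N+]([O-])c1cccc(-[c:4]2[n:2][n:3][cH:9][n:10][n:5]2)c1.[CH:7]#[CH:6]>>O=[N+]([O-])c1cccc([C@@:4]23[N:2]=[N:3][C@@H:9]([N:10]=[N:5]2)[CH:6]=[CH:7]3)c1`. As drawn, from left to right, this step is a Diels-Alder reaction of an azine with an alkyne. Partner A is `O=[N+]([O-])c1cccc(-[c:4]2[n:2][n:3][cH:9][n:10][n:5]2)c1`, which bears N2, N3, C4, N5, C9 and N10, and partner B is `[CH:7]#[CH:6]`, which bears C6 and C7.

The drawing can be read directly. Partner A has a six-membered ring of four nitrogen atoms and two carbon atoms, and the nitrogen atoms stand in two adjacent pairs, N2 with N3 and N5 with N10. C4 lies between N2 and N5 and carries the nitrophenyl ring, with the nitro group in the meta position. C9 lies between N3 and N10 and carries hydrogen. Two bonds form, C4-C7 and C9-C6, so the two-carbon unit bridges the ring from one carbon atom to the other. The product is drawn with a double bond at C7-C6 and with double bonds at N2-N3 and N5-N10.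

The forecaster reasoned that the ring would act as the acceptor and the alkyne as the donor. The forecaster expected the nitrophenyl group to lower the acceptor orbital of the ring and help somewhat. The alkyne should be a weak and rigid donor with no activating groups, and bringing two molecules together should add an entropy penalty. The forecaster judged the barrier from that balance of help and penalty. The forecaster reasoned that the aryl ring on C4 should hinder approach there, while C9 should stay open. The forecaster expected C9-C6 to be the shorter forming bond at the transition state and C4-C7 the longer. The forecaster reasoned that a strongly exothermic step with rigid partners should have an early transition state, with both forming bonds still long.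

Now the calculation, beginning with its conventions. For the energies, energies are given in free energy (low modes after Grimme, 1 atm) at ωB97M-V/def2-TZVP//B3LYP-D3(BJ)/def2-SVP in the gas phase and a barrier is counted from the separated molecules, unless something else is named. The path has a single stage. The calculation gives a 29.0 kcal/mol barrier in free energy (low modes after Grimme, 1 atm) above the separated molecules at ωB97M-V/def2-TZVP//B3LYP-D3(BJ)/def2-SVP in the gas phase. The blind forecast of 28.0 kcal/mol for the barrier in free energy (low modes after Grimme, 1 atm) above the separated molecules at ωB97M-V/def2-TZVP//B3LYP-D3(BJ)/def2-SVP in the gas phase turned out 1.0 kcal/mol too low, which counts as a hit. Across the whole step, the two sides differ by a reaction energy that comes to -24.2 kcal/mol in free energy (low modes after Grimme, 1 atm) between the separate, relaxed molecules of the two sides at ωB97M-V/def2-TZVP//B3LYP-D3(BJ)/def2-SVP in the gas phase.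

What do the frontier orbitals of the separate molecules look like? Partner A has the HOMO of partner A at -6.8 eV at B3LYP-D3(BJ)/def2-SVP and the LUMO of partner A at -3.4 eV at B3LYP-D3(BJ)/def2-SVP. Partner B has the HOMO of partner B at -8.0 eV at B3LYP-D3(BJ)/def2-SVP and the LUMO of partner B at 1.0 eV at B3LYP-D3(BJ)/def2-SVP. Set crosswise, the gap from the HOMO of partner A to the LUMO of partner B at B3LYP-D3(BJ)/def2-SVP, 7.8 eV, is larger than the gap from the HOMO of partner B to the LUMO of partner A at B3LYP-D3(BJ)/def2-SVP, 4.6 eV.

The geometry of the saddle point comes next. The optimised structure has C4-C7 measuring 2.23 Å at the transition state. The forecast of 2.30 Å for C4-C7 turned out 0.07 Å too long, which counts as a hit. The other new bond appears as C9-C6 measuring 2.09 Å. The forecast of 2.15 Å for C9-C6 turned out 0.06 Å too long, which counts as a hit. At the opposite end of the path, the structure has C4-C7 measuring 1.49 Å at the product end of the path and C9-C6 measuring 1.48 Å.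

How far has the electronic structure moved at the saddle point? Here, by bond order is meant the Wiberg bond order in the IAO basis, by charge the IAO charge, at B3LYP-D3(BJ)/def2-SVP. Between the two molecules, partner B has given up 0.09 e of charge at the transition state, and partner A has taken up 0.09 e of charge at the transition state. Among the nitrogen pairs, the calculation has N5-N10 with a bond order of 1.61 at the transition state and N2-N3 with a bond order of 1.61. The ring bonds at C4 appear as C4-N5 with a bond order of 1.23 and C4-N2 with a bond order of 1.23. Those at C9 appear as N10-C9 with a bond order of 1.23 and N3-C9 with a bond order of 1.24. The two-carbon unit has C7-C6 with a bond order of 2.54.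

That leaves the new bonds themselves, which appear as C4-C7 with a bond order of 0.30 and C9-C6 with a bond order of 0.37. On the scale from one end of the path to the other, C4-C7 has made 29% of its change in bond order, and C9-C6 has made 35% of its change in bond order. On average the two forming bonds stand at 32% of their change in bond order. The blind forecast that the transition state would be early holds: the transition state is early.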